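`Cc1ccc([C:5](=[O:2])/[CH:7]=[C:9](/C(F)(F)F)[O:8][SiH3:1])cc1`

A benzene ring with a methyl group para to C5 sits on the carbonyl carbon C5, and a trifluoromethyl group sits on C9, in the reaction `Cc1ccc([C:5](=[O:2])/[CH:7]=[C:9](/C(F)(F)F)[O:8][SiH3:1])cc1>>Cc1ccc(/[C:5]([O:2][SiH3:1])=[CH:7]/[C:9](C(F)(F)F)=[O:8])cc1`. The step drawn here, read from left to right, is a 1,5-shift of a silyl group between the two oxygens of a silyl enol ether of a 1,3-dicarbonyl compound. The reactant holds its two oxygens in different bonding. O2 is the carbonyl oxygen, double-bonded to C5 and bearing nothing else. O8 is singly bonded to C9 and carries the silyl group, whose silicon Si1 bears three hydrogens besides O8. C5 is a ketone carbon, flanked by the benzene ring and by C7. C7 bears one hydrogen, and a double bond joins it to C9, which carries O8 and the trifluoromethyl group. The two oxygens are linked through the three carbons C5, C7 and C9, and as drawn C5 and O8 stand on the same side of the double bond between C7 and C9. The molecule is neutral, with no formal charge on any atom.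

In the step, the silyl group changes its oxygen: the new bond O2-Si1 forms and O8-Si1 breaks. One bond forms and one breaks, both at silicon, and the four other changes lie in the chain between the oxygens. O2-C5 drops to a single bond, C5-C7 rises to a double bond, C7-C9 drops to a single bond and C9-O8 rises to a double bond. The benzene ring, the trifluoromethyl group, the hydrogen on C7 and the three hydrogens on Si1 keep their bonds. The product is a trifluoromethyl ketone with its carbonyl group at C9 and a silyl enol ether at C5, where O2 now bears Si1.

Counted from the reactant at its lowest located minimum; in this class one molecule passes through the saddle point; all at B3LYP-D3(BJ)/def2-SVP, geometries and harmonic frequencies too, as an ideal gas at 298.15 K and 1 atm. Added here are the changes in zero-point energy and thermal enthalpy and the entropy term, which is minus the temperature times the change in entropy. The barrier goes from 5.8 kcal/mol in electronic energy to 6.7 kcal/mol in free energy: by +0.9 kcal/mol. The entropy term alone comes to +1.6 kcal/mol: a single molecule keeps its translation and nearly all its rotation on the way to the saddle point. Over 106 counted reactions of the class: a median of +1.2 kcal/mol, +0.4 kcal/mol to +2.2 kcal/mol for four in five; here it lies inside that range. Adding 1.2 kcal/mol to the electronic barrier of each of these reactions gave the one in free energy to within 1.0 kcal/mol in at least four cases in five: the margin to keep. For this reaction the sum is 7.0 kcal/mol, the computed barrier 6.7 kcal/mol: a gap of 0.3 kcal/mol, inside the margin.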